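What sits on the reacting atoms of the two molecules? In `COC(=O)[C:8](C#N)=[N+:9]=[N-:3]` the carbon C8 carries two groups besides its nitrogen, a methyl ester group and a cyano group, and it has no hydrogen. C8 is double-bonded to N9, which bears a formal positive charge, and N9 is double-bonded to the terminal N3, which bears a formal negative charge.

And on the partner? In `CC(=O)[C:5]#[CH:7]` a triple bond joins C5 and C7. C5 carries an acetyl group, and C7, the terminal carbon of the alkyne, carries one hydrogen.

How do the two molecules connect? The reaction as drawn is `COC(=O)[C:8](C#N)=[N+:9]=[N-:3].CC(=O)[C:5]#[CH:7]>>COC(=O)[C@:8]1(C#N)[N:9]=[N:3][C:5](C(C)=O)=[CH:7]1`.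

As drawn, from left to right, this step is a 1,3-dipolar cycloaddition of a diazo compound to an alkyne.

Which new bonds does the drawing call for? Two bonds form. C8-C7 joins the diazo carbon to the hydrogen-bearing carbon of the alkyne, and N3-C5 joins the terminal nitrogen to the acetyl-bearing carbon.

What becomes of the bonds already present? C8-N9 drops to a single bond. C7-C5, a triple bond on the left of the arrow, is a double bond on the right. No bond is lost outright, and no atom leaves.

What is new in the product? `COC(=O)[C@@:8]1(C#N)[CH:7]=[C:5](C(C)=O)[N:3]=[N:9]1` is a ring of five atoms, running C8, N9, N3, C5, C7 and back to C8, and the formal charges on N9 and N3 are gone. C8 now bears four different groups: the ester group, the cyano group, N9 and C7. C5 bears the acetyl group, N3 and C7, and C7 keeps its hydrogen.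

Counted from the separated molecules: electronic energies, gas phase, geometries from B3LYP-D3(BJ)/def2-SVP throughout.

This step's barrier reads 13.9 kcal/mol at B3LYP-D3(BJ)/def2-SVP and 16.5 kcal/mol at B3LYP-D3(BJ)/def2-TZVP, a move by +2.6 kcal/mol. That move has a median of +2.8 kcal/mol in its class (226 steps computed alike) and runs from +1.8 kcal/mol to +4.6 kcal/mol in eight of ten: this step lies inside that span. The barrier at B3LYP-D3(BJ)/def2-SVP with the class's median added came within 1.8 kcal/mol of the barrier at B3LYP-D3(BJ)/def2-TZVP in eight of ten or more of these steps: allow for as much on a next step of the class. Held against this step: the sum, 16.7 kcal/mol, lies 0.2 kcal/mol from the barrier at B3LYP-D3(BJ)/def2-TZVP, 16.5 kcal/mol: inside the allowance.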